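Before trusting any number, look at what is drawn: `FC(F)(F)[C:4]([CH2:7][CH2:1][C:5](F)=[CH2:9])=[CH2:6]>>FC(F)(F)[C:4](=[CH2:7])[CH2:6][CH2:9][C:5](F)=[CH2:1]`. C4 carries the trifluoromethyl group and C5 carries a fluorine. C6 and C9 are bare methylene ends, with C6 joined to C4 and C9 joined to C5. C7 and C1 are the two methylene groups of the chain between C4 and C5. What must change can also be read off. C9-C6 forms and C1-C7 breaks in the same step. C5-C1 and C7-C4 rise to double bonds, while C9-C5 and C4-C6 drop to single bonds.

As drawn, from left to right, this step is a Cope rearrangement. The molecules on the two sides of this step are the same, though atoms have changed places: the step is degenerate.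

Two questions remain open: how high is the climb, and where does the step end? The forecaster reasoned that the product had the same connectivity as the reactant. It concluded that reactant and product should lie level in energy. Do the two substituents matter for the climb? The forecaster pictured the largest share of unpaired-electron character on C4 and C5. It judged that the fluorine on C5 would have a small net effect. It also judged that the trifluoromethyl group on C4 would change the barrier little. The forecaster expected a barrier close to that of the parent diene without substituents.

A claim about height needs a convention first: energies are given in electronic energy at ωB97M-V/def2-TZVP//B3LYP-D3(BJ)/def2-SVP in the gas phase and a barrier is counted from the reactant at its lowest located minimum, unless something else is named. The calculation assigns the step a barrier of 34.8 kcal/mol at ωB97M-V/def2-TZVP//B3LYP-D3(BJ)/def2-SVP in the gas phase, in electronic energy, above the reactant at its lowest located minimum. The blind forecast of 32.0 kcal/mol for the barrier in electronic energy above the reactant at its lowest located minimum at ωB97M-V/def2-TZVP//B3LYP-D3(BJ)/def2-SVP in the gas phase was 2.8 kcal/mol too low.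

Is that one figure enough to call the barrier? A sceptic would ask what each kind of energy adds. With zero-point energy included, the step carries a barrier of 34.3 kcal/mol at ωB97M-V/def2-TZVP//B3LYP-D3(BJ)/def2-SVP in the gas phase, in electronic energy with zero-point energy, above the reactant at its lowest located minimum.

The enthalpy of activation is the difference in enthalpy between the saddle point and the reactant, which adds thermal energy and the pressure-volume term to the zero-point energy and leaves entropy aside. For this quantity the step has a barrier of 33.6 kcal/mol at ωB97M-V/def2-TZVP//B3LYP-D3(BJ)/def2-SVP in the gas phase, in enthalpy, above the reactant at its lowest located minimum.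

What happens once free energy enters? The harmonic treatment yields a barrier of 36.4 kcal/mol at ωB97M-V/def2-TZVP//B3LYP-D3(BJ)/def2-SVP in the gas phase, in free energy (harmonic, 1 atm), above the reactant at its lowest located minimum. A change of standard state brings a barrier of 36.4 kcal/mol at ωB97M-V/def2-TZVP//B3LYP-D3(BJ)/def2-SVP in the gas phase, in free energy (harmonic, 1 M), above the reactant at its lowest located minimum. What of the low modes? Their treatment after Grimme yields a barrier of 35.4 kcal/mol at ωB97M-V/def2-TZVP//B3LYP-D3(BJ)/def2-SVP in the gas phase, in free energy (low modes after Grimme, 1 atm), above the reactant at its lowest located minimum. With the same treatment and the other standard state, the step has a barrier of 35.4 kcal/mol at ωB97M-V/def2-TZVP//B3LYP-D3(BJ)/def2-SVP in the gas phase, in free energy (low modes after Grimme, 1 M), above the reactant at its lowest located minimum.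

Where, then, does the step lead? The path ends with a reaction energy of 0.0 kcal/mol at ωB97M-V/def2-TZVP//B3LYP-D3(BJ)/def2-SVP in the gas phase, in electronic energy, between the minima at the two ends of the path. The geometry level gives a reaction energy of 0.0 kcal/mol at B3LYP-D3(BJ)/def2-SVP in the gas phase, in electronic energy, between the minima at the two ends of the path. The calculation also has a reaction energy of 0.0 kcal/mol at ωB97M-V/def2-TZVP//B3LYP-D3(BJ)/def2-SVP in the gas phase, in electronic energy, between the reactant and the product, each at its lowest located minimum. The blind forecast of 0.0 kcal/mol for the reaction energy in electronic energy between the reactant and the product, each at its lowest located minimum at ωB97M-V/def2-TZVP//B3LYP-D3(BJ)/def2-SVP in the gas phase was exactly right, which counts as a hit.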